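I take the step as drawn: `CC[C@H:8](C[CH:5]=[O:1])[OH:4]>>CC[C:8](C[CH2:5][OH:1])=[O:4]`. The forecaster thought of a concerted redox exchange between a secondary alcohol and an aldehyde held in one chain.

I read the atoms before anything else. C8 bears an ethyl group, H8 and the hydroxyl O4-H4. C5 is the aldehyde carbon, double-bonded to O1. One methylene joins C5 and C8. Two bonds form, C5-H8 and O1-H4. Two break, C8-H8 and O4-H4. C8-O4 rises to a double bond and C5-O1 drops to a single bond. The reacting atoms make a ring of six: C8, H8, C5, O1, H4 and O4.

Now the forecaster's reasoning, step by step. The forecaster reasoned that H8 should travel as a hydride and H4 as a proton. It expected a neutral, uncatalysed exchange to make the hydride leave a carbon with only a hydroxyl as donor. It expected the accepting carbonyl to have no activation beyond the partly transferred proton. A neutral double transfer should need well more than a charged hydride shift would. The forecaster judged the exchange to be close to thermoneutral and slightly downhill. It reasoned that two alkyl neighbours should stabilise a ketone carbonyl better than one stabilises an aldehyde carbonyl. The forecaster concluded that the transition state should be central. It pictured H8 roughly midway between the two carbons. It expected H4 to stay somewhat closer to the oxygen it leaves, since proton motion between two oxygens should be shallower. It guessed a length for C8-H8 and a length for O4-H4.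

I turn to the calculation. Unless something else is named, an energy here is an electronic energy at ωB97M-V/def2-TZVP on geometries from B3LYP-D3(BJ)/def2-SVP in the gas phase, and a barrier is counted from the minimum at the reactant end of the path. I fix the energy of the whole exchange: the calculation gives a -4.2 kcal/mol reaction energy in electronic energy between the minima at the two ends of the path at ωB97M-V/def2-TZVP//B3LYP-D3(BJ)/def2-SVP in the gas phase.

The climb is next. The optimised saddle point has a single imaginary frequency of 1366i cm-1. The path has a single stage. The computed height comes out as a barrier of 55.3 kcal/mol in electronic energy above the minimum at the reactant end of the path at ωB97M-V/def2-TZVP//B3LYP-D3(BJ)/def2-SVP in the gas phase. The blind forecast of 35.0 kcal/mol for the barrier in electronic energy above the minimum at the reactant end of the path at ωB97M-V/def2-TZVP//B3LYP-D3(BJ)/def2-SVP in the gas phase lies 20.3 kcal/mol under the calculated value.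

I go to the carbon side of H8. The path opens with C8-H8 at 1.11 Å at the reactant end of the path, and the saddle point has C8-H8 at 1.57 Å at the transition state. The forecast of 1.35 Å for C8-H8 is 0.22 Å shorter than the calculated value.

Now the hydroxyl. The path opens with O4-H4 at 0.97 Å at the reactant end of the path, and the saddle point has O4-H4 at 1.10 Å at the transition state. The forecast of 1.15 Å for O4-H4 is 0.05 Å longer than the calculated value and counts as a hit.

I commit to the receiving side. The saddle point has C5-H8 at 1.41 Å and O1-H4 at 1.39 Å. The path closes with C5-H8 at 1.11 Å at the product end of the path and O1-H4 at 0.97 Å.

What moves in the imaginary mode? Of the stretching of the four forming and breaking bonds in the imaginary mode, C8-H8 makes up 32%. Of the stretching of the four forming and breaking bonds in the imaginary mode, C5-H8 makes up 33%. Of the stretching of the four forming and breaking bonds in the imaginary mode, O1-H4 makes up 21%. Of the stretching of the four forming and breaking bonds in the imaginary mode, O4-H4 makes up 14%. Along the path C8-H8 and C5-H8 change together.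

I need a scale for the electrons: charges are IAO charges and bond orders are Wiberg bond orders in the IAO basis, at B3LYP-D3(BJ)/def2-SVP. I check the two carbons. C8 goes from a charge of 0.12 e on C8 at the reactant end of the path to a charge of 0.32 e on C8 at the transition state. C5 goes from a charge of 0.27 e on C5 at the reactant end of the path to a charge of 0.15 e on C5 at the transition state.

Then the bonds themselves. For the two bonds at H4 and H8 that break, the bond order of C8-H8 at the transition state, 0.35, is smaller than that of O4-H4, 0.56. For the two that form, the bond order of C5-H8 at the transition state, 0.49, is larger than that of O1-H4, 0.30. C8-H8 has covered 62% of the way to its product bond order at the transition state. C5-H8 has covered 52% of the way to its product bond order. O1-H4 has covered 33% of the way to its product bond order. O4-H4 has covered 33% of the way to its product bond order. The four forming and breaking bonds have made 45% of their change in bond order on average. The four bonds share a synchronicity of 0.82 at the transition state. The blind forecast that the transition state would be central holds: the transition state is central.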